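In `COC(=O)C[C@:10]12[N:8]=[N:5][C@H:6]([N:4]=[N:2]1)[C:11](C)=[CH:7]2>>COC(=O)C[c:10]1[n:8][n:5][cH:6][c:11](C)[cH:7]1.[N:4]#[N:2]` no bond has to be made between atoms that were unbonded, and two bonds have to be broken, C10-N2 and N4-C6. As drawn, from left to right, this step is a retro-Diels-Alder loss of dinitrogen from the bicyclic adduct of an azine and an alkyne.

The reactant `COC(=O)C[C@:10]12[CH:7]=[C:11](C)[C@H:6]([N:5]=[N:8]1)[N:4]=[N:2]2` is a bicycle with C10 and C6 as its bridgeheads. Three bridges of two atoms each connect them: N8 and N5, N2 and N4, C7 and C11. C10 carries the side chain that ends in the ester group, C6 carries a hydrogen, and C11 carries the methyl group. Breaking C10-N2 and N4-C6 removes the bridge of N2 and N4, which leaves as `N#N`. The bond between these two atoms is drawn double in the reactant and triple in the departing molecule. The two remaining bridges stay attached to C10 and C6. The ring of `COC(=O)C[c:10]1[cH:7][c:11](C)[cH:6][n:5][n:8]1` has six members, and its two nitrogens are neighbours. C10-N8, C10-C7, C6-N5 and C6-C11, drawn single in the reactant, are ring bonds of the product as well.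

The drawings of the two ends leave the route between them open, and the calculation takes it up. The level is B3LYP-D3(BJ)/def2-SVP in the gas phase, the energies are given in electronic energy and a barrier is counted from the minimum at the reactant end of the path, unless something else is named. By bond order is meant the Wiberg bond order in the IAO basis, by charge the IAO charge.

Do C10-N2 and N4-C6 change one after the other, or over the same stretch of the path? Along the path C10-N2 and N4-C6 change together. Along the path the bonds change in one stage. How far along the stretch does each bond pass the midpoint of its change? C10-N2 has made half of its change by 32% of the stretch of the path in which the bonds change, and N4-C6 has made half of its change by 33% of that stretch.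

Where does the transition state lie? The transition state is reached at 13% of that stretch. The atoms to look at there are the bridgeheads C10 and C6. At 13% of the stretch of the path in which the bonds change, the electronic energy at B3LYP-D3(BJ)/def2-SVP in the gas phase is 1.0 kcal/mol above the minimum at the reactant end of the path, with C10-N2 at 1.69 Å (bond order 0.70), N4-C6 at 1.67 Å (0.73). Which of the two bonds has come further at that transition state? At the transition state, C10-N2 and N4-C6 are about equally far along. And how far have they come? Early or late is judged here by the bond orders: on average the two breaking bonds have come 21% of their way at the transition state (early under 40%, late over 60%), which makes it early; the place on the way, in per cent of the stretch, is a second measure. The height of the climb comes out as a 1.0 kcal/mol barrier at B3LYP-D3(BJ)/def2-SVP in the gas phase, in electronic energy, above the minimum at the reactant end of the path. Beside it stands a 1.9 kcal/mol barrier at ωB97M-V/def2-TZVP//B3LYP-D3(BJ)/def2-SVP in the gas phase, in electronic energy, above the minimum at the reactant end of the path.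

The atoms to look at next are N2 and N4, the pair that leaves. At 99% of the stretch of the path in which the bonds change, the electronic energy at B3LYP-D3(BJ)/def2-SVP in the gas phase is 45.9 kcal/mol below the minimum at the reactant end of the path, with C10-N2 at 2.42 Å (bond order 0.05), N4-C6 at 2.47 Å (0.05). Here, at 99% of that stretch the path is not yet at its end: the energy there lies 17.4 kcal/mol above the minimum at the product end of the path. The step as a whole carries a reaction energy of -63.3 kcal/mol at B3LYP-D3(BJ)/def2-SVP in the gas phase, in electronic energy, between the minima at the two ends of the path.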